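The forecaster reasoned from `C[S@:3](=[O:5])[S:1][CH2:7]c1ccccc1Cl>>C[S:3][OH:5].Clc1ccccc1[CH:7]=[S:1]` that everything should happen inside one molecule, with O5 reaching over to H7 on C7. The step drawn here, read from left to right, is a syn elimination of a thiosulfinate over five centres, giving a thiocarbonyl compound and a sulfenic acid. In the drawing, S3 carries the methyl group and O5, S1 links S3 to C7, and C7 carries H7 and the aryl ring with its chlorine. The new bond H7-O5 forms, while H7-C7 and S1-S3 break. C7-S1 rises to a double bond and S3-O5 drops to a single bond. The chain from H7 through C7, S1 and S3 to O5 holds five atoms, so joining its ends closes a ring of five.

The forecaster judged O5 to be a moderately good internal base. The forecaster argued that S1-S3 should be a long, weak bond, already polarised by O5. It reasoned that breaking this bond should cost little in a ring of this size. The forecaster thought that the benzylic position of H7 should also help, because the developing double bond between C7 and S1 would be conjugated with the aryl ring. Against these advantages, the forecaster judged that forming the thiocarbonyl compound would not be strongly downhill. It also assumed that the cyclic arrangement would be somewhat constrained. The forecaster inferred a value for the barrier from that balance. For the geometry, the forecaster assumed a fairly synchronous transfer of H7 through the ring. It expected H7-C7 to be stretched and H7-O5 to stop short of its final length, with a distance guessed for each. The forecaster expected the transition state to sit midway between reactant and products.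

What, then, does the calculation give? Unless the sentence names something else, read every energy as free energy (low modes after Grimme, 1 M) at ωB97M-V/def2-TZVP on geometries from B3LYP-D3(BJ)/def2-SVP in the gas phase and every barrier as measured from the reactant at its lowest located minimum. For the whole step, the calculation places a reaction energy of 7.6 kcal/mol between the separate, relaxed molecules of the two sides, in free energy (low modes after Grimme, 1 M) at ωB97M-V/def2-TZVP//B3LYP-D3(BJ)/def2-SVP in the gas phase. The climb from the reactant comes out as a barrier that comes to 22.9 kcal/mol above the reactant at its lowest located minimum, in free energy (low modes after Grimme, 1 M) at ωB97M-V/def2-TZVP//B3LYP-D3(BJ)/def2-SVP in the gas phase. The blind forecast of 30.0 kcal/mol for the barrier in free energy (low modes after Grimme, 1 M) above the reactant at its lowest located minimum at ωB97M-V/def2-TZVP//B3LYP-D3(BJ)/def2-SVP in the gas phase proved 7.1 kcal/mol too high.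

The geometry comes next, along with the electronic description of the bonds. Charges are IAO charges and bond orders are Wiberg bond orders in the IAO basis, at B3LYP-D3(BJ)/def2-SVP. The hydrogen in transit starts on C7, with H7-C7 measuring 1.11 Å at the reactant end of the path. The optimised structure of the saddle point has H7-C7 measuring 1.37 Å at the transition state, and the forecast of 1.38 Å for H7-C7 proved 0.01 Å too long, which counts as a hit. On the receiving side, the path ends with H7-O5 measuring 0.98 Å at the product end of the path. The calculation has H7-O5 measuring 1.24 Å at the transition state, and the forecast of 1.28 Å for H7-O5 proved 0.04 Å too long, which counts as a hit. The sulfur-sulfur bond runs from S1-S3 measuring 2.24 Å at the reactant end of the path to S1-S3 measuring 2.54 Å at the transition state. The same saddle point has an angle H7-C7-S1-S3 of 8° at the transition state.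

How strong are these bonds at the saddle point? The two bonds to the moving hydrogen show a bond order of 0.44 for H7-O5 at the transition state and a bond order of 0.44 for H7-C7. The bond order of H7-C7 at the transition state, 0.44, and that of S1-S3, 0.45, are about the same. The heavy-atom frame shows a bond order of 1.31 for C7-S1 at the transition state and a bond order of 1.11 for S3-O5.

Where does the charge sit along the way? The moving hydrogen goes from 0.17 e on H7 at the reactant end of the path to 0.25 e on H7 at the transition state. The sulfinyl sulfur goes from 0.96 e on S3 at the reactant end of the path to 0.72 e on S3 at the transition state, and the oxygen goes from -0.79 e on O5 at the reactant end of the path to -0.65 e on O5 at the transition state.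

How far has each bond come at the saddle point? H7-O5 has covered 52% of the way to its product bond order, and H7-C7 has covered 54% of the way to its product bond order. H7-C7 and H7-O5 are about equally far along at the transition state, and along the path H7-C7 and H7-O5 change together. S1-S3 has covered 45% of the way to its product bond order at the transition state, and on average the three forming and breaking bonds stand at 50% of their change in bond order. Along the path the bonds change in one stage. The blind forecast that the transition state would be central holds: the transition state is central.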